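The forecaster could see the two structures, the list of bonds that change, the level of theory and the medium, and it could see no number of the calculation. In this reaction, partner A is `Cl[C:2]#[N+:4][N-:8]c1ccccc1`, which bears C2, N4 and N8, and partner B is `C[C:7]#[C:5]OC`, which bears C5 and C7. C2 carries the chlorine and N8 the phenyl group, with N4 between them. C5 carries the methoxy group and C7 the methyl group, and the two are joined by a triple bond. Two bonds form, C2-C7 and N8-C5, and they close a five-membered ring made of C2, N4, N8, C5 and C7. The ring of the product keeps the chlorine on C2, the phenyl group on N8, the methoxy group on C5 and the methyl group on C7.

The forecaster pictured a concerted addition of the two ends of partner A across the triple bond of partner B. It reasoned that the methoxy group on C5 would act as a strong donor and would polarise the highest occupied orbital of partner B toward C7. It thought that C2 would have the largest coefficient in the accepting orbital of partner A, and that N8 would be the nucleophilic end. The forecaster concluded that the interaction of C2 with C7 would dominate, and that N8-C5 would trail behind it. The forecaster argued that a linear, highly reactive partner A and an activated partner B should ease the climb from the complex of the two partners. It reasoned that the stabilisation of the forming ring should make the step strongly exothermic. The forecaster inferred an early transition state, with both forming bonds expected to be long.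

The saddle point of the calculation has a single imaginary frequency of 284i cm-1. Between the carbon ends the optimised structure shows C2-C7 measuring 2.16 Å at the transition state. The forecast of 2.15 Å for C2-C7 is 0.01 Å shorter than the calculated value and counts as a hit. At the nitrogen end of partner A the same structure has N8-C5 measuring 3.34 Å. The forecast of 2.45 Å for N8-C5 is 0.89 Å shorter than the calculated value. For the closed ring, the path ends with C2-C7 measuring 1.42 Å at the product end of the path and N8-C5 measuring 1.38 Å. Turning to the motion at the saddle point, of the stretching of the two forming bonds in the imaginary mode, C2-C7 makes up 98%, and of the stretching of the two forming bonds in the imaginary mode, N8-C5 makes up 2%.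

The height of the step is the next question. Here barriers are counted from the complex of the two partners; unless something else is named they are given in electronic energy, in the gas phase, at ωB97M-V/def2-TZVP//B3LYP-D3(BJ)/def2-SVP. The calculation gives a 9.4 kcal/mol barrier in electronic energy above the complex of the two partners at ωB97M-V/def2-TZVP//B3LYP-D3(BJ)/def2-SVP in the gas phase. The blind forecast of 10.0 kcal/mol for the barrier in electronic energy above the complex of the two partners at ωB97M-V/def2-TZVP//B3LYP-D3(BJ)/def2-SVP in the gas phase lies 0.6 kcal/mol over the calculated value and counts as a hit. Past the saddle point the path runs on to the closed ring, and the whole step has a reaction energy in electronic energy between the minima at the two ends of the path at ωB97M-V/def2-TZVP//B3LYP-D3(BJ)/def2-SVP in the gas phase that comes to -118.6 kcal/mol.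

Next come the frontier orbitals. The gap from the HOMO of partner A to the LUMO of partner B at B3LYP-D3(BJ)/def2-SVP, 7.6 eV, is larger than the gap from the HOMO of partner B to the LUMO of partner A at B3LYP-D3(BJ)/def2-SVP, 3.7 eV. In what comes now, by bond order is meant the Wiberg bond order in the IAO basis, by charge the IAO charge, at B3LYP-D3(BJ)/def2-SVP. Between the partners, partner B has given up 0.16 e of charge at the transition state, and partner A has taken up 0.16 e of charge at the transition state. Along the forming bonds the saddle point shows C2-C7 with a bond order of 0.26 at the transition state and N8-C5 with a bond order of 0.06. Among the bonds inherited from the two partners, the same structure shows N4-N8 with a bond order of 1.41, C2-N4 with a bond order of 1.95 and C7-C5 with a bond order of 2.41. On the way to the product, C2-C7 has covered 20% of the way to its product bond order, and N8-C5 has covered 5% of the way to its product bond order. On average the two forming bonds stand at 13% of their change in bond order, and the same structure has a synchronicity of 0.39 at the transition state. The blind forecast that the transition state would be early holds: the saddle point is early.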